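`[CH2:3]=[CH:7][CH:8]=[O:6].CCO[CH:2]=[CH2:9]>>CCO[C@H:2]1[O:6][CH:8]=[CH:7][CH2:3][CH2:9]1`

`FC(F)(F)[C:8]([CH:7]=[CH2:3])=[O:6].CCO[CH:2]=[CH2:9]>>CCO[C@H:2]1[O:6][C:8](C(F)(F)F)=[CH:7][CH2:3][CH2:9]1`

Each of the two reactions drawn here, read from left to right, is a hetero-Diels-Alder reaction of a heterodiene with an alkene.

In both the formyl member and the trifluoroacetyl member, the alkene is ethyl vinyl ether: C2 carries the ethoxy group and C9 is the methylene end. The heterodiene has the four-atom chain C3, C7, C8, O6 in each case, with a vinyl end at C3 and a carbonyl at C8-O6. In each, two bonds form: C3-C9 joins the two carbon ends, and O6-C2 joins the carbonyl oxygen to the ethoxy-bearing carbon. Nothing is drawn as breaking outright. C3-C7, C8-O6 and C9-C2 each drop to a single bond, and C7-C8 rises to a double bond.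

The one change is the group on C7. The formyl member has formyl there: its heterodiene is propenal, with a hydrogen on C8. The trifluoroacetyl member has trifluoroacetyl there, with a trifluoromethyl group on C8. That substituent sits on a reacting-chain atom that gets no new bond to the partner, right next to O6, which does get one. Each product is a dihydropyran, a six-membered ring of O6, C2, C9, C3, C7 and C8, with ethoxy on C2 and the double bond at C7-C8. The trifluoroacetyl member's product also has the trifluoromethyl group on C8.

Which barrier is the lower is said only for gaps over 1.0 kcal/mol; the level and the medium stay the same throughout: B3LYP-D3(BJ)/def2-SVP, in the gas phase; both members' barriers are counted from the separated molecules; no structure is optimised anew for the other kind of energy: geometries and harmonic frequencies are those of B3LYP-D3(BJ)/def2-SVP; a free energy here means 298.15 K and an ideal gas at 1 atm for every molecule; the free energy, unlike the electronic energy, counts that two separate molecules give up free motion to reach one saddle point.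

For the formyl member the barrier in electronic energy is 10.7 kcal/mol, for the trifluoroacetyl member it is 3.9 kcal/mol, a gap of 6.8 kcal/mol with the trifluoroacetyl member as the lower.

In free energy the calculation gives 25.5 kcal/mol for the formyl member and 18.4 kcal/mol for the trifluoroacetyl member; the trifluoroacetyl member's is the lower by 7.1 kcal/mol.

With the change of the kind of energy the formyl member's barrier moves by +14.8 kcal/mol and the trifluoroacetyl member's by +14.5 kcal/mol; the trifluoroacetyl member's barrier less the formyl member's makes a gap of -6.8 kcal/mol before the change and of -7.1 kcal/mol after, a move of 0.3 kcal/mol.

Over 110 counted pairs, made of 138 reactions of this class, by size, the median move is 14.5 kcal/mol for a barrier and 0.2 kcal/mol for a gap, and eight gaps of ten move by 0.4 kcal/mol or less; of the 65 pairs whose gap is called in electronic energy, the order in free energy is the same in 64, the reverse in none and too close to call in 1; the class's count takes in this pair too.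

When a further pair of the class is taken up, carry the gap over from electronic energy to free energy unchanged and allow 0.4 kcal/mol, which covers eight cases of ten; the barriers themselves move at least twice as far: 14.5 kcal/mol in the median against 0.2 kcal/mol; these numbers leave aside how near the harmonic treatment comes to the truth.

This pair's gap moves by 0.3 kcal/mol, within the allowance of 0.4 kcal/mol; the order of the two holds, with the trifluoroacetyl member the lower in electronic energy as in free energy.

How often such an estimate holds was counted on some computed cases of the class; for further cases it may hold less often.

Outside that comparison, on the same geometries, the more reliable ωB97M-V/def2-TZVP gives electronic barriers of 17.9 kcal/mol for the formyl member and 11.3 kcal/mol for the trifluoroacetyl member.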